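`CCC/C(C)=[C:5]1/[CH2:6][C:7](=O)[O:4]1`

C6-C7 and O4-C5 are the two bonds to break, and no bond has to be made between atoms that start apart: `CCC/C(C)=[C:5]1/[CH2:6][C:7](=O)[O:4]1>>CCCC(C)=[C:5]=[CH2:6].O=[C:7]=[O:4]`. The step drawn here, read from left to right, is a loss of carbon dioxide from a 4-alkylidene beta-lactone to an allene. Note to self on the reactant, `CCC/C(C)=[C:5]1/[CH2:6][C:7](=O)[O:4]1`: the core is a four-membered ring of C5, C6, C7 and O4. O4 is the ring oxygen, bonded to C5 and C7. C7 is the lactone carbonyl carbon, so it bears a second oxygen, doubly bonded and outside the ring, and no hydrogen. C6 is a methylene carbon joining C7 to C5. C5 bears no hydrogen either; its double bond runs out of the ring to a carbon that carries a methyl group and a propyl group. Worth noting: C6-C7 and O4-C5 share no atom, and both are ring bonds. Breaking them divides the ring into two pairs, C5 with C6 and C7 with O4. C6-C5 rises to a double bond. C7-O4 rises to a double bond. New in the allene `[CH2:6]=[C:5]=C(C)CCC`: C5 now bears two double bonds, and C6 is a terminal methylene. New in `O=[C:7]=[O:4]`: C7 now bears two doubly bonded oxygens and nothing else. Measured from the reactant at its lowest located minimum, the two barriers share one level, B3LYP-D3(BJ)/def2-SVP, which also gave geometries and harmonic frequencies; the gas counts as ideal, 1 atm, 298.15 K; in this class one molecule passes through the saddle point. To the electronic barrier are added the changes in zero-point energy and thermal enthalpy and the entropy term, which is minus the temperature times the change in entropy. This step's barrier is 44.4 kcal/mol in electronic energy and 41.4 kcal/mol in free energy: a correction of -3.0 kcal/mol. The entropy term alone comes to -0.8 kcal/mol: a single molecule keeps its translation and nearly all its rotation on the way to the saddle point. Four in five of 60 counted steps of the class show a correction from -4.5 kcal/mol to -3.1 kcal/mol, median -3.9 kcal/mol; this step's correction lies over that range. The rule to carry over: electronic barrier less 3.9 kcal/mol gives the barrier in free energy, within 0.8 kcal/mol for at least four in five counted steps. Tried on this step: 44.4 kcal/mol with 3.9 kcal/mol taken off comes to 40.5 kcal/mol; the calculation gives 41.4 kcal/mol: 0.9 kcal/mol off, outside the margin.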